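The 4-fluorophenyl member: `C=C/[CH:7]=[CH:2]\[CH:1]=[CH:3]/[CH2:8]c1ccc(F)cc1>>C=C[CH2:7]/[CH:2]=[CH:1]\[CH:3]=[CH:8]\c1ccc(F)cc1`

The dimethoxymethyl member: `C=C/[CH:7]=[CH:2]\[CH:1]=[CH:3]/[CH2:8]C(OC)OC>>C=C[CH2:7]/[CH:2]=[CH:1]\[CH:3]=[CH:8]\C(OC)OC`

Read from left to right, both reactions drawn here are of one class: each is a [1,5]-sigmatropic hydrogen shift.

Both reactions share the same open chain of seven carbons, which carries three conjugated carbon-carbon double bonds. A terminal vinyl group sits on C7, two further double bonds run along C7-C2 and C3-C1, and C3 is joined to the methylene carbon C8. In both members, hydrogen H8 passes from one end of the reacting stretch to the other: the H8-C8 bond breaks and the H8-C7 bond forms. In the same step, C8-C3 rises to a double bond, C1-C2 rises to a double bond, C3-C1 drops to a single bond and C2-C7 drops to a single bond. The one group that differs stands directly on C8, a reacting atom that gives up H8. In the 4-fluorophenyl member it is a benzene ring bonded through one ring carbon, with fluorine on the opposite ring carbon. In the dimethoxymethyl member it is a single carbon bearing one hydrogen and two methoxy groups. Each product is an open-chain triene in which C7 is a methylene carrying the vinyl group, with double bonds at C1-C2 and C8-C3, and the varied group now stands on the doubly bonded C8.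

Electronic energy and the gas phase apply to every barrier here; the geometries come from B3LYP-D3(BJ)/def2-SVP for both levels; at 1.0 kcal/mol or less a gap counts as too close to call; a barrier means, for both members, the height above the reactant at its lowest located minimum.

The 4-fluorophenyl member's barrier stands at 35.9 kcal/mol and the dimethoxymethyl member's at 39.3 kcal/mol at B3LYP-D3(BJ)/def2-SVP; the 4-fluorophenyl member's is the lower by 3.4 kcal/mol.

At B3LYP-D3(BJ)/def2-TZVP the barrier is 37.5 kcal/mol for the 4-fluorophenyl member and 40.8 kcal/mol for the dimethoxymethyl member: the two lie 3.3 kcal/mol apart, and the 4-fluorophenyl member has the lower barrier.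

Going from B3LYP-D3(BJ)/def2-SVP to B3LYP-D3(BJ)/def2-TZVP, the barrier of the 4-fluorophenyl member moves by +1.6 kcal/mol, that of the dimethoxymethyl member by +1.5 kcal/mol; the dimethoxymethyl member's barrier less the 4-fluorophenyl member's makes a gap of +3.4 kcal/mol before the change and of +3.3 kcal/mol after, a move of 0.1 kcal/mol.

Taking the counted pairs of the class together, 146 pairs of 105 reactions, the sizes of the moves have these medians: 1.5 kcal/mol for a barrier, 0.2 kcal/mol for a gap; for eight of ten gaps the move is 0.4 kcal/mol or less; where the gap is called at B3LYP-D3(BJ)/def2-SVP, in 58 pairs, the order holds at B3LYP-D3(BJ)/def2-TZVP in 51, turns in none and is too close to call in 7; the count takes in this pair too.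

With a further pair of the class in view, the gap at B3LYP-D3(BJ)/def2-TZVP is usually found within 0.4 kcal/mol of the gap at B3LYP-D3(BJ)/def2-SVP; a single barrier is another matter: its median move, 1.5 kcal/mol, is at least twice the gap's, 0.2 kcal/mol; these numbers leave aside how near either level comes to the truth.

This pair's gap moves by 0.1 kcal/mol, within the allowance of 0.4 kcal/mol; the pair's order holds: the 4-fluorophenyl member has the lower barrier at B3LYP-D3(BJ)/def2-SVP and at B3LYP-D3(BJ)/def2-TZVP.

How often such an estimate holds was counted on some computed cases of the class; for further cases it may hold less often.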